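`CC[N+:4](=[CH2:1])[O-:8].C/[N:6]=[CH:3]/CC(F)F>>CC[N:4]1[CH2:1][N:6](C)[C@H:3](CC(F)F)[O:8]1`

`CC[N+:4](=[CH2:1])[O-:8].C/[N:6]=[CH:3]/CC(F)(F)F>>CC[N:4]1[CH2:1][N:6](C)[C@@H:3](CC(F)(F)F)[O:8]1`

Taken from left to right as drawn, each of the two reactions is a 1,3-dipolar cycloaddition of a nitrone to an imine.

Single change between the two: the difluoromethyl member has a difluoromethyl group where the trifluoromethyl member has a trifluoromethyl group, so on that end carbon a hydrogen of the difluoromethyl member is a fluorine in the trifluoromethyl member. Left-hand side, for each member: two separate molecules. The nitrone is the same in both, with C1 as a methylene end doubly bonded to N4, N4 positive and bearing an ethyl group, and O8 negative and bonded to N4. In the imine, N6 carries a methyl group and is doubly bonded to C3, and C3 carries the chain with the changed group. Right-hand side: one neutral molecule, with a five-membered ring running N4, C1, N6, C3, O8 and back to N4. New on the right are two bonds, C1-N6 and O8-C3, each joining the two molecules. C1-N4 drops to a single bond, and N6-C3 drops to a single bond. The charges on N4 and O8 are gone. The changed group stands neither on a reacting atom nor directly next to one: on both sides, a methylene carbon lies between it and C3.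

Lower means more negative or less positive, and a lower member is named only where the two differ by more than 1.0 kcal/mol; reactants and products keep the structures optimised at B3LYP-D3(BJ)/def2-SVP, where their harmonic frequencies are computed as well; what is compared throughout is the reaction energy at B3LYP-D3(BJ)/def2-SVP in the gas phase; a reaction energy is, for both members, the difference between the separate, relaxed molecules of the two sides, left-hand side subtracted from right-hand side; the zero-point-corrected energy of a molecule is its electronic energy together with what its harmonic vibrations hold at absolute zero.

In electronic energy, -24.8 kcal/mol is computed as the reaction energy of the difluoromethyl member, -23.6 kcal/mol as that of the trifluoromethyl member; the difluoromethyl member's reaction energy is the lower of the two, by 1.2 kcal/mol.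

In the zero-point-corrected energy the difluoromethyl member shows a reaction energy of -20.4 kcal/mol, the trifluoromethyl member one of -19.4 kcal/mol, 1.0 kcal/mol from each other: no lower member is named.

Run the trifluoromethyl member's reaction forwards and the difluoromethyl member's backwards, on paper: the energy of that exchange is the trifluoromethyl member's reaction energy less the difluoromethyl member's.

On going from electronic energy to the zero-point-corrected energy the reaction energy of the difluoromethyl member shifts by +4.4 kcal/mol, the one of the trifluoromethyl member by +4.2 kcal/mol; the difference between the two changes by 0.2 kcal/mol, from +1.2 kcal/mol to +1.0 kcal/mol.

From 44 reactions of this class 30 pairs were formed and counted: the median shift of a reaction energy is 4.3 kcal/mol in size, the median change of a difference 0.3 kcal/mol; eight in ten differences change by 0.4 kcal/mol or less; ranking is possible in electronic energy for 23 pairs: in the zero-point-corrected energy the ranking comes out the same in 21, opposite in none, too close to call in 2; the pairs counted for the class include this pair.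

Given a further pair from this class, carry the difference in electronic energy over unchanged; eight times out of ten the difference in the zero-point-corrected energy lies within 0.4 kcal/mol of that; the lower member stays the lower in 21 of 23 pairs that can be ranked; for a single reaction energy the median shift is 4.3 kcal/mol: at least twice a difference's 0.3 kcal/mol; whether the harmonic treatment is right in itself, these counts do not say.

This pair's own difference changes by 0.2 kcal/mol between the two settings, within the rule's 0.4 kcal/mol; the difluoromethyl member lies lower in electronic energy, while in the zero-point-corrected energy no lower member can be named.

How often such an estimate holds was counted on some computed cases of the class; for further cases it may hold less often.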